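Look at the scheme on the board, `COC[C:2]#[N+:7][CH-:5][C:8](C(F)(F)F)=[O:3]>>COC[c:2]1[n:7][cH:5][c:8](C(F)(F)F)[o:3]1`, and start with what sits around the atoms that react. C2, the carbon of the triple bond, carries a methoxymethyl group. Its partner in that triple bond, N7, bears a formal positive charge, and next to N7 stands C5, which has one hydrogen and a formal negative charge. C5 is joined to C8, the carbonyl carbon, and C8 holds the trifluoromethyl group as well as the oxygen, O3. As drawn, from left to right, this step is a ring closure of a C-acyl nitrile ylide to an oxazole.

What has to change? Follow the chain C2, N7, C5, C8, O3: five atoms in a row, with a carbon at one end and the oxygen at the other. Joining those ends closes a five-membered ring. As drawn, one bond forms, C2-O3, and none breaks. C8-O3 drops to a single bond, and C5-C8 rises to a double bond. C2-N7 is a triple bond on the left and a ring bond on the right.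

One convention for what comes next: by bond order is meant the Wiberg bond order in the IAO basis, by charge the IAO charge, at B3LYP-D3(BJ)/def2-SVP.

Now you have open questions. How far apart are C2 and O3 at the transition state? How far has the new bond come there? What are the neighbouring bonds doing? What happens to the charges on the two atoms that have to meet? And how high is the barrier?

Start with the distance. The calculation finds C2-O3 at 2.46 Å at the transition state, while the path ends with C2-O3 at 1.36 Å at the product end of the path. And the bond itself? You read C2-O3 with a bond order of 0.19 at the transition state, and C2-O3 has covered 10% of the way to its product bond order. This is an early transition state.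

What about the neighbours? The optimised structure has C5-C8 with a bond order of 1.28 at the transition state, C2-N7 with a bond order of 2.23 and C8-O3 with a bond order of 1.59.

Next, the charges. For the carbon you have C2 with a charge of 0.07 e at the reactant end of the path, then C2 with a charge of 0.17 e at the transition state. The oxygen shows O3 with a charge of -0.44 e at the reactant end of the path, then O3 with a charge of -0.46 e at the transition state.

Now the energy. The level is ωB97M-V/def2-TZVP//B3LYP-D3(BJ)/def2-SVP in the gas phase, the energies are given in electronic energy and a barrier is counted from the reactant at its lowest located minimum, unless something else is named. How high is the step, then? You face a barrier that comes to 1.0 kcal/mol in electronic energy above the reactant at its lowest located minimum at ωB97M-V/def2-TZVP//B3LYP-D3(BJ)/def2-SVP in the gas phase. And where does the step end? Here you arrive at a reaction energy that comes to -44.9 kcal/mol in electronic energy between the reactant and the product, each at its lowest located minimum at ωB97M-V/def2-TZVP//B3LYP-D3(BJ)/def2-SVP in the gas phase.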